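Let's begin at the reactant end of the path, with the reactant as drawn and the whole change in front of you: `C[Se@@:7](=[O:5])[C:1](C)(CCC(=O)C(F)(F)F)[CH3:4]>>C[Se:7][OH:5].C[C:1](CCC(=O)C(F)(F)F)=[CH2:4]`.

As drawn, from left to right, this step is a selenoxide syn elimination.

Read the left side with me, atom by atom. Everything there is one molecule. Se7 carries a methyl group, O5 through a double bond, and C1. C1 carries Se7, an unlabelled methyl group, the methyl carbon C4 with its hydrogen H4, and a chain of two methylene groups that leads to a ketone bearing a trifluoromethyl group. Now read the right side, where you find two molecules. In one of them, Se7 carries its methyl group and O5, and O5 carries the former H4. In the other, C1 and C4 are joined by a double bond, and the chain with its ketone is still attached to C1.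

Now count what has to change. H4 starts on C4 and ends on O5: H4-C4 breaks and H4-O5 forms. C1-Se7 breaks as well, C4-C1 rises to a double bond, and Se7-O5 drops to a single bond. So one bond forms and two break. The methyl group on Se7, the second methyl group on C1 and the chain carry no labels, and none of their bonds stands among those that form or break as drawn.

You need two conventions for the walk along the path. Unless something else is named, an energy here is an electronic energy at B3LYP-D3(BJ)/def2-SVP in the gas phase and a barrier is counted from the minimum at the reactant end of the path. Bond orders are Wiberg bond orders in the IAO basis and charges are IAO charges.

Now fix your eye on the atoms H4, C4, O5, C1 and Se7: at 1% of the stretch of the path in which the bonds change, the electronic energy at B3LYP-D3(BJ)/def2-SVP in the gas phase is 4.6 kcal/mol above the minimum at the reactant end of the path, with H4-O5 at 2.01 Å (bond order 0.05), H4-C4 at 1.11 Å (0.90), C1-Se7 at 2.21 Å (0.72). Stay with H4-O5, H4-C4 and C1-Se7 as you walk on.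

Where does the transition state lie? The transition state comes at 57% of the stretch of the path in which the bonds change. How high does it stand? The computed climb comes out as an 18.1 kcal/mol barrier at B3LYP-D3(BJ)/def2-SVP in the gas phase, in electronic energy, above the minimum at the reactant end of the path. Beside it stands a 26.7 kcal/mol barrier at ωB97M-V/def2-TZVP//B3LYP-D3(BJ)/def2-SVP in the gas phase, in electronic energy, above the minimum at the reactant end of the path.

How far along are the three bonds at that point? H4-O5, H4-C4 and C1-Se7 are about equally far along at the transition state. And their average progress? The three forming and breaking bonds have made 47% of their change in bond order at the transition state, on average: by that measure (under 40% early, over 60% late) it is central; where it lies on the way, in per cent of the stretch, is another measure. Do H4-C4 and H4-O5 change together or one after the other? Along the path H4-C4 and H4-O5 change together.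

Turn to H4, O5 and Se7 once more: at 75% of the stretch of the path in which the bonds change, the electronic energy at B3LYP-D3(BJ)/def2-SVP in the gas phase is 8.5 kcal/mol above the minimum at the reactant end of the path, with H4-O5 at 1.00 Å (bond order 0.74), H4-C4 at 1.72 Å (0.13), C1-Se7 at 2.68 Å (0.16).

From the point at 75% of that stretch the energy has 13.9 kcal/mol yet to fall to the minimum at the product end of the path. For the step as drawn, the calculation gives a reaction energy of -5.4 kcal/mol at B3LYP-D3(BJ)/def2-SVP in the gas phase, in electronic energy, between the minima at the two ends of the path.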